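The bonds to be made in `[CH:4]#[N+:8][S-:2].CC/[CH:6]=[CH:9]/C=O>>CC[C@@H:6]1[CH:4]=[N:8][S:2][C@H:9]1C=O` are C4-C6 and S2-C9. No bond has to be severed outright: C4-N8 drops to a double bond and C6-C9 drops to a single bond, so each new link is paid for by one bond of a multiple bond as drawn. One partner, `[CH:4]#[N+:8][S-:2]`, is a nitrile sulfide, a chain of three heavy atoms. C4 carries a single hydrogen and a triple bond to N8, N8 bears a formal positive charge, and S2 at the other end of the chain bears a formal negative charge. The other partner, `CC/[CH:6]=[CH:9]/C=O`, is an unsaturated aldehyde with five carbons: C6 carries the ethyl group, C9 carries the formyl group, and a trans double bond joins them. Which atoms meet? Each end of the chain can reach either end of the double bond, and the product as drawn settles the pairing: C4 goes to C6, the carbon with the ethyl group, and S2 goes to C9, the carbon with the formyl group. The product, `CC[C@@H:6]1[CH:4]=[N:8][S:2][C@H:9]1C=O`, is a dihydroisothiazole, a five-membered ring that runs C4, N8, S2, C9, C6 and back to C4. N8 and S2 are neutral as drawn, so the two formal charges of the chain are gone, and the nitrogen-sulfur bond stands in the ring just as it stood in the chain. C4 keeps its hydrogen and now carries the remaining double bond to N8. C6 and C9 each pass from a doubly bonded carbon to a ring carbon with four single bonds, and both are drawn as stereocentres. The ethyl and formyl groups stay on these two carbons as substituents, and the carbon-oxygen double bond of the aldehyde is drawn unchanged. Every change therefore lies in the ring of the product: the reaction is a cycloaddition in which the chain supplies three ring atoms and the double bond supplies two.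

Energies are electronic, at B3LYP-D3(BJ)/def2-SVP; the barrier is counted from the complex of the two partners; each number in a solvent rests on single points at the gas-phase geometries and is set against the gas phase; 0.5 kcal/mol or less counts as about the same. For this ring closure the calculation gives a barrier of 7.7 kcal/mol in the gas phase. In acetonitrile the conductor-like model raises the barrier by 0.1 kcal/mol and SMD raises it by 0.3 kcal/mol: both count as about the same as in the gas phase. In toluene the conductor-like model raises the barrier by 0.1 kcal/mol and SMD raises it by 0.5 kcal/mol: both count as about the same as in the gas phase. In the conductor-like model the barrier comes out about the same in acetonitrile and in toluene: 0.0 kcal/mol apart. Charges are IAO charges. The labelled atoms are the carbon C4, the nitrogen N8 and the sulfur S2 of the chain and the doubly bonded carbons C6 and C9 of the aldehyde; at them C4-C6 and S2-C9 form, C4-N8 drops to a double bond and C6-C9 drops to a single bond. Signs aside, the labelled atoms bear about as much charge at the transition state as at the reactant end of the path. Of every 100 steps computed alike whose labelled atoms bear about as much charge, signs aside, at the transition state, acetonitrile in the conductor-like model lowers the barrier in 46, leaves it about the same in 36 and raises it in 18: this step is one of the 36 with about the same barrier; in SMD acetonitrile leaves this step's barrier about the same.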